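The forecaster thought of a strong nucleophile at the carbanion-like end of the dipole. These are the structures in view: `[CH:4]#[N+:6][CH2-:1].c1ccc(CC[C:2]#[CH:9])cc1>>c1ccc(CC[C:2]2=[CH:9][CH:4]=[N:6][CH2:1]2)cc1`. The step drawn here, read from left to right, is a 1,3-dipolar cycloaddition of a nitrile ylide to an alkyne. Partner A is `[CH:4]#[N+:6][CH2-:1]`, which bears C1, C4 and N6, and partner B is `[CH:9]#[C:2]CCc1ccccc1`, which bears C2 and C9.

What do the drawings themselves say? Partner A carries a formal positive charge on N6 and a formal negative charge on C1, and C4 is triply bonded to N6. Partner B ends in C9, a terminal alkyne carbon bearing one hydrogen, and C2 carries a chain of two methylene groups that ends in a phenyl ring. Two bonds form, C1-C2 and C4-C9, and they close a five-membered ring. In the product, C1 is a methylene group between N6 and C2, C4 is doubly bonded to N6, and C2 is doubly bonded to C9.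

How high should the barrier be? The forecaster reasoned that the high-lying occupied orbital of the dipole would meet the empty orbital of the alkyne. It reasoned that this meeting would give a low barrier. The phenyl ring was thought to play no electronic part. The forecaster judged that the alkyl chain would leave the triple bond without activation, and it concluded that this lack should keep the barrier from being extremely low.

Which forming bond should be the shorter? The forecaster reasoned that C1 would lead as the nucleophilic end, but was probably mistaken in taking it for that end, which in a simple nitrile ylide is usually the nitrile carbon, here C4. On the forecaster's premise, C1-C2 should be the shorter forming bond, even with the alkyl chain on C2. C4-C9 should remain the longer one, since on that premise C4 would be the less nucleophilic end.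

Where on the path should the transition state lie? The forecaster judged that the reaction would be strongly exothermic. It concluded that the transition state should be early and close to the reactants, with both forming bonds still long.

Now the saddle point itself. The calculation locates a transition state with a single imaginary frequency of 435i cm-1. At the terminal alkyne carbon the optimised geometry has C4-C9 measuring 2.42 Å at the transition state. The forecast of 2.60 Å for C4-C9 is 0.18 Å longer than the calculated value. At the carbon that bears the chain the same geometry has C1-C2 measuring 2.46 Å. The forecast of 2.35 Å for C1-C2 is 0.11 Å shorter than the calculated value and counts as a hit. The finished ring has C4-C9 measuring 1.47 Å at the product end of the path and C1-C2 measuring 1.51 Å.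

Bond orders are Wiberg bond orders in the IAO basis, at B3LYP-D3(BJ)/def2-SVP. How far have the new bonds come on that measure? The transition state has a bond order of 0.24 for C4-C9 at the transition state and a bond order of 0.21 for C1-C2. In the same structure come a bond order of 2.63 for C9-C2 and a bond order of 1.48 for N6-C1. The two forming bonds have made 21% of their change in bond order on average. The blind forecast that the transition state would be early holds: this is an early transition state.

Do the two forming bonds keep pace? C1-C2 and C4-C9 are about equally far along at the transition state, with a synchronicity of 0.99 at the transition state. Of the stretching of the two forming bonds in the imaginary mode, C4-C9 makes up 48%. The path has a single stage, and along the path C1-C2 and C4-C9 change together.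

What about the energies? The level is ωB97X-D/def2-TZVP//B3LYP-D3(BJ)/def2-SVP in the gas phase and the energies are given in electronic energy, unless something else is named; a barrier is counted from the separated molecules. Across the whole step the calculation arrives at a reaction energy in electronic energy between the separate, relaxed molecules of the two sides at ωB97X-D/def2-TZVP//B3LYP-D3(BJ)/def2-SVP in the gas phase that comes to -95.8 kcal/mol. Which pair of frontier orbitals lies closer? The gap from the HOMO of partner B to the LUMO of partner A at B3LYP-D3(BJ)/def2-SVP, 6.3 eV, is larger than the gap from the HOMO of partner A to the LUMO of partner B at B3LYP-D3(BJ)/def2-SVP, 5.5 eV.

What does the bending of the partners cost, and what comes back? The electronic distortion energy of partner A at B3LYP-D3(BJ)/def2-SVP in the gas phase, 10.7 kcal/mol, is larger than that of partner B, 8.2 kcal/mol. Set against these stands an electronic interaction energy of -13.0 kcal/mol between the two distorted partners at the transition state at B3LYP-D3(BJ)/def2-SVP in the gas phase. The 10.7 kcal/mol of electronic energy to distort partner A, the 8.2 kcal/mol of electronic energy to distort partner B and the electronic interaction energy of -13.0 kcal/mol between them add up to the barrier of 5.9 kcal/mol in electronic energy above the separated molecules at B3LYP-D3(BJ)/def2-SVP in the gas phase.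

The remaining question is the barrier itself. The calculation arrives at a barrier of 9.9 kcal/mol in electronic energy above the separated molecules at ωB97X-D/def2-TZVP//B3LYP-D3(BJ)/def2-SVP in the gas phase. The blind forecast of 8.0 kcal/mol for the barrier in electronic energy above the separated molecules at ωB97X-D/def2-TZVP//B3LYP-D3(BJ)/def2-SVP in the gas phase lies 1.9 kcal/mol under the calculated value and counts as a hit.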